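Read from the structures of `CCC[C:4]#[N+:9][S-:2].c1cc([C:1]#[CH:7])ccn1>>CCC[c:4]1[n:9][s:2][c:1](-c2ccncc2)[cH:7]1`, a propyl chain sits on C4 and a pyridine ring sits on C1. The step drawn here, read from left to right, is a 1,3-dipolar cycloaddition of a nitrile sulfide to an alkyne. In the nitrile sulfide, a triple bond joins C4 to N9, and N9, with a formal positive charge, is bonded to S2, with a formal negative charge. In the alkyne, a triple bond joins C1 to C7; C7 is the terminal carbon and bears a hydrogen, and C1 is bonded to the pyridine ring at the ring carbon para to its nitrogen. Two bonds form: C4-C7 joins the propyl-bearing carbon to the terminal alkyne carbon, and S2-C1 joins sulfur to the carbon that bears the pyridine ring. The product contains a five-membered ring with the sequence C4, N9, S2, C1, C7. In that ring C7, with its hydrogen, stands between the two substituted carbons. C4-N9 and C7-C1, drawn triple in the reactants, are ring bonds of the product. A barrier is counted from the separated molecules; every structure stays as optimised in the gas phase; a solvent model changes the energy alone; all barriers rest on electronic energies from B3LYP-D3(BJ)/def2-SVP. For this step the calculation gives a barrier of 5.3 kcal/mol in the gas phase and of 8.0 kcal/mol in a conductor-like polarizable continuum model of acetonitrile; the shift with the change of medium is +2.7 kcal/mol. Looking at all 413 counted steps of this class, the median of the shifts is +2.5 kcal/mol, and +1.9 kcal/mol to +3.8 kcal/mol is the span of eight in ten; this step, itself counted, lies within that span. Where a further step of this class comes in, the class's rule gives that step's barrier in the conductor-like model of acetonitrile as the one in the gas phase plus 2.5 kcal/mol, the margin being 1.3 kcal/mol, the farthest that the span runs from its median; no error of a continuum model is in that margin, only the spread of the shift; at 1.3 kcal/mol the margin is over half of the median's 2.5 kcal/mol: the rule says which way the barrier shifts rather than how far. For the step at hand, 5.3 kcal/mol plus 2.5 kcal/mol gives 7.8 kcal/mol; the barrier computed in the conductor-like model of acetonitrile is 8.0 kcal/mol, a distance of 0.2 kcal/mol, inside the margin; the barrier in the gas phase, left as it is, lies 2.7 kcal/mol from the value computed in the conductor-like model of acetonitrile.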